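At the reactant end of the path stands one molecule, `C[B@@H-:9](c1ccc(C(F)(F)F)cc1)[N+:6](C)=[CH2:8]`. Its boron atom B9 carries four groups: a methyl group, a benzene ring with a trifluoromethyl group at the para position, the hydrogen H9 and the nitrogen N6. B9 bears the negative formal charge. N6 bears the positive formal charge, and besides B9 it holds a methyl group of its own and a double bond to the methylene carbon C8. H9 is bonded to B9 alone at this end, and the route from H9 to C8 along the drawn bonds runs through B9 and N6.

The reaction as drawn is `C[B@@H-:9](c1ccc(C(F)(F)F)cc1)[N+:6](C)=[CH2:8]>>C[B:9](c1ccc(C(F)(F)F)cc1)[N:6](C)[CH3:8]`. As drawn, from left to right, this step is a hydride shift from boron to carbon in the Lewis adduct of a borane and an imine. The step starts from the Lewis adduct of the borane and the imine, and the B-N bond stays; the saddle point and the path are computed here for that adduct alone, in the gas phase.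

Setting the two sides against each other gives the changes that the drawing demands. H9-C8 forms and B9-H9 breaks, so C8 ends as a methyl carbon and N6 holds two methyl groups and B9. C8-N6 drops to a single bond, while B9-N6 is drawn single on both sides. B9 is left with three groups, and the formal charges on B9 and N6 are gone from the drawn product. The reactant has a stereocentre at B9 as drawn; the product has none. The ring and its trifluoromethyl group stand on B9 on both sides of the arrow and carry no marked change.

The drawing fixes the atoms and leaves the energies open. For all that comes, energies are given in electronic energy at B3LYP-D3(BJ)/def2-SVP in the gas phase and a barrier is counted from the minimum at the reactant end of the path, unless something else is named, and the bond orders are of Wiberg's kind, in the IAO basis.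

How high is the barrier that H9 has to pass on its way from B9 to C8? The calculation gives a barrier that comes to 30.0 kcal/mol in electronic energy above the minimum at the reactant end of the path at B3LYP-D3(BJ)/def2-SVP in the gas phase, with a barrier that comes to 29.3 kcal/mol in electronic energy above the minimum at the reactant end of the path at ωB97M-V/def2-TZVP//B3LYP-D3(BJ)/def2-SVP in the gas phase right beside it.

Where does the transition state lie? The transition state lies at 24% of the stretch of the path in which the bonds change. Judged by how far the bond changes have come at the transition state, 16% on average (under 40% early, over 60% late), the transition state is early; the per cent of the stretch says where it lies on the way, which is another measure. Along the path the bonds change in one stage.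

The atom to look at now is H9, with its contacts to B9 and C8: once 24% of the stretch of the path in which the bonds change lies behind, the electronic energy at B3LYP-D3(BJ)/def2-SVP in the gas phase has come to 30.0 kcal/mol above the minimum at the reactant end of the path; H9-C8 measures 1.88 Å (bond order 0.12), B9-H9 measures 1.27 Å (0.75).

H9-C8 is the bond drawn as new at C8, and B9-H9 the one drawn as lost at B9. How do H9-C8 and B9-H9 stand on the descent from the saddle point? Once 77% of the stretch of the path in which the bonds change lies behind, the electronic energy at B3LYP-D3(BJ)/def2-SVP in the gas phase has come to 9.4 kcal/mol above the minimum at the reactant end of the path; H9-C8 measures 1.15 Å (bond order 0.79), B9-H9 measures 1.74 Å (0.12).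

From the point at 77% of that stretch the energy has 41.6 kcal/mol yet to fall to the minimum at the product end of the path. The step comes out with a -32.2 kcal/mol reaction energy in electronic energy between the minima at the two ends of the path at B3LYP-D3(BJ)/def2-SVP in the gas phase.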